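The bonds to be made and broken carry their atom labels in the reaction as drawn: `C[Si](C)(C)[CH:2]=[N+:4]=[N-:1].N#C[C:6]#[C:9]C#N>>C[Si](C)(C)[C@H:2]1[N:4]=[N:1][C:9](C#N)=[C:6]1C#N`. As drawn, from left to right, this step is a 1,3-dipolar cycloaddition of a diazo compound to an alkyne.

Two bonds form, C2-C6 and N1-C9, and no atom or group is lost from either molecule. The diazo compound is `C[Si](C)(C)[CH:2]=[N+:4]=[N-:1]`. Its carbon, C2, bears one hydrogen and a trimethylsilyl group and is joined by a double bond to N4. N4 stands in the middle of the chain and carries the formal positive charge; N1, at the end of the chain, carries the formal negative charge. The alkyne is `N#C[C:6]#[C:9]C#N`, in which C6 and C9 are joined by the triple bond and each bears one cyano group.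

The two ends of the diazo chain meet the two ends of the triple bond: C2 pairs with C6, and N1 pairs with C9. The silicon stays on C2 and each cyano group stays on its own carbon. At the saddle point, the reacting atoms C2, N4, N1, C9 and C6 form a ring of five atoms.

C2-N4 drops to a single bond, and C6-C9 drops to a double bond. N4 and N1 are drawn with a double bond on both sides of the arrow. The product, `C[Si](C)(C)[C@H:2]1[N:4]=[N:1][C:9](C#N)=[C:6]1C#N`, is a neutral five-membered ring of three carbons and two neighbouring nitrogens, with both formal charges gone. C2 is now a saturated ring carbon that still bears its hydrogen and trimethylsilyl group, and it is drawn as one mirror form. C6 and C9 form the ring's carbon-carbon double bond, with a cyano group on each.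

Gas phase, electronic energies, barriers from the separated molecules; the geometries come from B3LYP-D3(BJ)/def2-SVP. This step's barrier reads 3.4 kcal/mol at B3LYP-D3(BJ)/def2-SVP and 5.4 kcal/mol at B3LYP-D3(BJ)/def2-TZVP, a move by +2.0 kcal/mol. Eight of ten of the 226 steps of its class computed alike show a move between +1.8 kcal/mol and +4.6 kcal/mol, with a median of +2.8 kcal/mol: this step lies inside that span. A next step of this class computed alike: its barrier at B3LYP-D3(BJ)/def2-SVP plus the class's median, give or take 1.8 kcal/mol, is what to expect at B3LYP-D3(BJ)/def2-TZVP: it held in eight of ten or more of these steps. This step's own sum, 6.2 kcal/mol, misses its barrier at B3LYP-D3(BJ)/def2-TZVP by 0.8 kcal/mol: within the allowance.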